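In `CC(C)/[CH:1]=[S+:4]/[O-:8].c1cc([C:3]#[CH:7])ccn1>>CC(C)[C@H:1]1[S:4][O:8][CH:7]=[C:3]1c1ccncc1`, an isopropyl group and one hydrogen sit on C1, a pyridine ring sits on C3, and one hydrogen sits on C7. The step drawn here, read from left to right, is a 1,3-dipolar cycloaddition of a sulfine (a thiocarbonyl oxide) to an alkyne.

What is the first molecule? The sulfine `CC(C)/[CH:1]=[S+:4]/[O-:8]` is an open chain of three reacting atoms. C1 is joined to S4 by a double bond, and S4 is joined to O8 by a bond drawn single. S4 carries a formal plus charge and O8 a formal minus charge. S4 bears only C1 and O8, and O8 bears only S4.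

What is the second molecule? The alkyne `[CH:7]#[C:3]c1ccncc1` has a terminal triple bond between C3 and C7. C3 is bound to the ring carbon opposite the nitrogen of the six-membered pyridine ring, and C7 is the open end of the alkyne, with its one hydrogen.

Which end of the sulfine meets which end of the alkyne? As drawn, two bonds form. C1-C3 joins the carbon end of the sulfine to the ring-bearing carbon of the alkyne, and O8-C7 joins the oxygen end of the sulfine to the terminal carbon of the alkyne. C1-S4 drops to a single bond, and C3-C7 drops to a double bond.

What is new in the product? `CC(C)[C@H:1]1[S:4][O:8][CH:7]=[C:3]1c1ccncc1` holds a new five-membered ring with one sulfur, one oxygen and three carbons. S4 and O8 carry no formal charge there. C3 and C7 are now the two carbons of the ring's double bond, C3 with the pyridine ring and C7 with its hydrogen, and O8 now bears C7. C1 now bears C3 as well as S4, its isopropyl group and its hydrogen, and it is drawn as a stereocentre.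

Electronic energies in the gas phase, barriers from the separated molecules; both levels on geometries from B3LYP-D3(BJ)/def2-SVP. The barrier of this step: 8.4 kcal/mol at B3LYP-D3(BJ)/def2-SVP; 19.9 kcal/mol at ωB97M-V/def2-TZVP; the move, +11.5 kcal/mol. The 571 steps of its class computed alike show +10.5 kcal/mol in the median for that change, eight of ten between +9.4 kcal/mol and +11.6 kcal/mol: this step lies inside that span. Add the class's median to a barrier at B3LYP-D3(BJ)/def2-SVP: in eight of ten or more of these steps the sum lay within 1.1 kcal/mol of the barrier at ωB97M-V/def2-TZVP; on a next step of the class allow for as much. For this step too the sum came within the allowance: 18.9 kcal/mol, 1.0 kcal/mol from its barrier at ωB97M-V/def2-TZVP; taken as it is, the barrier at B3LYP-D3(BJ)/def2-SVP misses that at ωB97M-V/def2-TZVP by 11.5 kcal/mol; this step is itself among the 571 steps counted.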